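`C[C:2]1(C)[N:7]=[N:5][C:8](CC#N)(CC#N)[S:6]1`

Start with what you can read off the drawing. C2 carries two methyl groups, C8 carries two cyanomethyl groups, and S6 bridges these two carbons. N7 is bonded to C2, N5 is bonded to C8, and a double bond joins the two nitrogens. Count round the ring and you find five atoms.

The step as drawn runs `C[C:2]1(C)[N:7]=[N:5][C:8](CC#N)(CC#N)[S:6]1>>C[C:2](C)=[S+:6][C-:8](CC#N)CC#N.[N:7]#[N:5]`.

Which bonds change? C2-N7 breaks and N5-C8 breaks, and the two nitrogens leave as one molecule. C2-S6 rises to a double bond, and N5-N7 rises to a triple bond. In the product, S6 still stands between the two carbons, with a formal positive charge on S6 and a formal negative charge on C8.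

As drawn, from left to right, this step is a loss of dinitrogen from a 2,5-dihydro-1,3,4-thiadiazole to a reactive thiocarbonyl ylide, which goes on to a thiirane in the Barton-Kellogg olefination.

So what do you want to know? How high is the barrier of this step? From which point do you count it? And how far does the number move when you keep the geometries and change the method?

Before any number, note that what follows is electronic energy at ωB97M-V/def2-TZVP on geometries from B3LYP-D3(BJ)/def2-SVP in the gas phase wherever nothing else is named, with each barrier counted from the reactant at its lowest located minimum. How high is the saddle point, then? The calculation finds a barrier of 36.9 kcal/mol in electronic energy above the reactant at its lowest located minimum at ωB97M-V/def2-TZVP//B3LYP-D3(BJ)/def2-SVP in the gas phase.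

Is there a second place to count from? Yes: the reactant here is one molecule, and the path has a minimum of its own at its reactant end. For the same saddle point, you now have a barrier of 35.6 kcal/mol in electronic energy above the minimum at the reactant end of the path at ωB97M-V/def2-TZVP//B3LYP-D3(BJ)/def2-SVP in the gas phase.

Now return to the first zero and look at the method. What do you get across the methods on offer? With the saddle point and the minima on both sides kept as optimised at B3LYP-D3(BJ)/def2-SVP, the barrier in electronic energy above the reactant at its lowest located minimum in the gas phase comes to 32.4 kcal/mol at B3LYP-D3(BJ)/def2-SVP, 32.2 kcal/mol at B3LYP/6-31G(d), 36.7 kcal/mol at M06-2X/6-311+G(d,p), 34.0 kcal/mol at PBE0-D3(BJ)/def2-TZVP and 36.9 kcal/mol at ωB97M-V/def2-TZVP.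

Take the comparisons with the geometry's own method one at a time. Begin here: set against B3LYP-D3(BJ)/def2-SVP, B3LYP/6-31G(d)//B3LYP-D3(BJ)/def2-SVP moves the barrier, counted from the reactant at its lowest located minimum, by 0.2 kcal/mol, which counts as about the same, both in electronic energy in the gas phase. Next, set against B3LYP-D3(BJ)/def2-SVP, PBE0-D3(BJ)/def2-TZVP//B3LYP-D3(BJ)/def2-SVP raises the barrier, counted from the reactant at its lowest located minimum, by 1.6 kcal/mol, both in electronic energy in the gas phase. And for the third, set against B3LYP-D3(BJ)/def2-SVP, M06-2X/6-311+G(d,p)//B3LYP-D3(BJ)/def2-SVP raises the barrier, counted from the reactant at its lowest located minimum, by 4.3 kcal/mol, both in electronic energy in the gas phase.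

Where does the step lead? The path ends with a reaction energy in electronic energy between the minima at the two ends of the path at ωB97M-V/def2-TZVP//B3LYP-D3(BJ)/def2-SVP in the gas phase that comes to 9.2 kcal/mol. The calculation also has a reaction energy in electronic energy between the minima at the two ends of the path at B3LYP-D3(BJ)/def2-SVP in the gas phase that comes to 11.4 kcal/mol.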